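What barrier and what length of the forming bond does the calculation give for this step: `c1(ccc(-c2no[c:4](n2)[CH2:6])cc1)C(F)(F)F.[CH:1](C#N)=[CH2:5]>>n1[c:4](onc1-c1ccc(cc1)C(F)(F)F)[CH2:6][CH2:5][CH:1]C#N`?

Let us begin with what the forecaster could see, and what not. It saw the drawn structures, the bonds that change, the level, the medium and the question; it saw no number of the calculation. Look at the drawing as it did. In the substrate, C6 is the methylene radical carbon on ring carbon C4. In the acrylonitrile, C5 is the terminal alkene carbon, joined to C1, which bears the cyano group. C6-C5 forms, C5-C1 becomes a single bond, and in the product the radical centre sits on C1. The change drawn is an addition of a carbon radical to an alkene that carries an acceptor group.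

The forecaster reasoned that the radical at C6 would be delocalized into the ring, in the manner of a benzyl radical. It reasoned that addition would give up this stabilization, so the barrier should exceed that of a simple alkyl radical. The forecaster judged the ring to be electron-withdrawing, so the radical should lack the nucleophilic character of an alkyl radical. The forecaster expected the cyano group to help somewhat, by lowering the alkene's acceptor orbital and stabilizing the developing radical. It thought that some attraction between the associated partners would be lost at the transition state, which should add to the barrier. The forecaster assumed that only a small free-energy increment from entropy would remain for associated partners. For the forming bond, the forecaster reasoned that the delocalized radical would push the transition state slightly later than for methyl.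

Now for the calculation: counting starts at the complex of the two partners, with gas-phase free energy (low modes after Grimme, 298 K, 1 atm). The energies and geometries are those of the neural network potential OrbMol v2.

The step comes with a barrier of 9.8 kcal/mol. The blind guess of 11.5 kcal/mol for the barrier ended up 1.7 kcal/mol too high. For the step as a whole, the calculation finds a reaction energy of -18.2 kcal/mol, between the two end minima. The barrier counts from one arrangement and conformer of the partners, and a lower one is not ruled out.

Now the geometry. Beside the new bond stand C5-C1 and C4-C6. The optimised structures have C5-C1 of length 1.33 Å at the reactant end, C5-C1 measuring 1.36 Å at the saddle and C5-C1 measuring 1.49 Å at the product end. For the link between the ring and the methylene carbon they have C4-C6 measuring 1.39 Å in the path's first minimum, C4-C6 measuring 1.42 Å in the transition structure and C4-C6 measuring 1.49 Å at the product end. The new bond itself comes with C6-C5 at 1.55 Å at the path's end and C6-C5 measuring 2.23 Å in the transition state. The forecast of 2.27 Å for C6-C5 ended up 0.04 Å too long. The potential was built to copy ωB97M-V with def2-TZVPD.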